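Look at the molecule with me, `C/[C:8](C(=O)O)=[CH:7]/[C:1](O)=[O:9]`, and see what sits on the reacting atoms. C8 is one end of the carbon-carbon double bond, and it bears a methyl group and a carboxylic acid group. C7, the other end of that double bond, bears one hydrogen and is joined to C1. C1 is the carbon of the second carboxylic acid group: it holds a hydroxyl group and the carbonyl oxygen O9. So you have a chain of four atoms, O9, C1, C7 and C8.

What has to happen to reach `C[C:8]1(C(=O)O)[O:9][C:1](O)=[CH:7]1`? C8-O9 forms. C8-C7 drops to a single bond. C1-C7 rises to a double bond. C1-O9 drops to a single bond. Nothing leaves and nothing is added. The reacting atoms form a ring of four atoms at the transition state.

What would you say with only these drawings in hand? The forecaster reasoned that two pi bonds are traded for one new sigma bond and one remaining pi bond inside a small ring. It reasoned that the product should therefore lie high above the reactant. From that the forecaster concluded that the transition state would look like the product, that is, late. The forecaster pictured the closure as one twisting of the two ends of the chain, so it expected bond making and pi reshuffling to go in one stage with no hidden intermediate. It also expected the barrier to be large, since the cost of the product would come on top of the intrinsic cost of such a closure.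

Now walk along the path. Two conventions come at the outset: unless something else is named, an energy here is an electronic energy at B3LYP-D3(BJ)/def2-SVP in the gas phase, and a barrier is counted from the minimum at the reactant end of the path; and by bond order is meant the Wiberg bond order in the IAO basis, by charge the IAO charge.

Keep your eye on the distance from O9 to C8 at the start of the stretch: at 3% of the stretch of the path in which the bonds change the electronic energy at B3LYP-D3(BJ)/def2-SVP in the gas phase is 45.4 kcal/mol above the minimum at the reactant end of the path, with C8-O9 at 2.25 Å (bond order 0.10). Where on this stretch is the top? In the calculation, the transition state lies at 43% of the stretch of the path in which the bonds change. How high is it there? The path's own top corresponds to a barrier in electronic energy above the minimum at the reactant end of the path at B3LYP-D3(BJ)/def2-SVP in the gas phase that comes to 57.0 kcal/mol. Energies recomputed on the same geometries give a barrier in electronic energy above the minimum at the reactant end of the path at ωB97M-V/def2-TZVP//B3LYP-D3(BJ)/def2-SVP in the gas phase that comes to 56.7 kcal/mol.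

Go on past the top and look at the same pair of atoms close to the product end: at 96% of the stretch of the path in which the bonds change the electronic energy at B3LYP-D3(BJ)/def2-SVP in the gas phase is 45.9 kcal/mol above the minimum at the reactant end of the path, with C8-O9 at 1.56 Å (bond order 0.81).

Now set the forecast against all this. On the height of the barrier, the blind forecast of 56.0 kcal/mol for the barrier in electronic energy above the minimum at the reactant end of the path at B3LYP-D3(BJ)/def2-SVP in the gas phase was 1.0 kcal/mol too low, which counts as a hit. As for the position of the saddle point: the blind forecast that the transition state would be late does not hold: judged by how far the bond changes have come, the transition state is central. The forecast that the path would run in one stage holds: the path runs in one stage.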